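`C[C:8](=[O:5])[N:9](C)[SiH2:2]C(F)(F)F>>C/[C:8]([O:5][SiH2:2]C(F)(F)F)=[N:9]\C`

`C[C:8](=[O:5])[N:9](C)[SiH2:2]C(F)F>>C/[C:8]([O:5][SiH2:2]C(F)F)=[N:9]\C`

Read from left to right, both reactions drawn here are of one class: each is a 1,3-shift of a silyl group from nitrogen to oxygen.

Common to both reactions is the reacting skeleton: an acetamide whose nitrogen, N9, carries a methyl group and a silyl group, and whose carbonyl carbon, C8, bears a methyl group and the oxygen O5. The silicon atom Si2 is bonded to N9, to two hydrogens and to one further carbon. In both the trifluoromethyl member and the difluoromethyl member, the bond Si2-O5 forms and the bond Si2-N9 breaks. Within the amide unit, C8-O5 drops to a single bond and N9-C8 rises to a double bond. The one group that is changed is the fluorinated group on Si2: the trifluoromethyl member has three fluorines on that carbon, the difluoromethyl member two fluorines and a hydrogen. This group sits directly on Si2, an atom that gains one bond and loses another, and its bond to Si2 stands in reactant and product alike. Each product is an imidate: O5 carries the silyl group with its fluorinated group intact, C8 keeps its methyl group, and N9 keeps its methyl group and is doubly bonded to C8.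

For either member a barrier is the height above the reactant at its lowest located minimum; electronic energy and the gas phase hold for every barrier here; two barriers that lie 1.0 kcal/mol or less apart count as too close to call; the geometries come from B3LYP-D3(BJ)/def2-SVP for both levels. At M06-2X/def2-TZVP the barrier is 6.6 kcal/mol for the trifluoromethyl member and 12.0 kcal/mol for the difluoromethyl member; between the two lies a gap of 5.4 kcal/mol, the trifluoromethyl member being the lower. At ωB97M-V/def2-TZVP, the trifluoromethyl member has a barrier of 6.7 kcal/mol and the difluoromethyl member one of 11.2 kcal/mol; the trifluoromethyl member's is the lower by 4.5 kcal/mol. The trifluoromethyl member's barrier moves by +0.1 kcal/mol from M06-2X/def2-TZVP to ωB97M-V/def2-TZVP, the difluoromethyl member's by -0.8 kcal/mol; taken as the difluoromethyl member's barrier less the trifluoromethyl member's, the gap is +5.4 kcal/mol at M06-2X/def2-TZVP and +4.5 kcal/mol at ωB97M-V/def2-TZVP, a move of 0.9 kcal/mol. For the 244 pairs counted in this class, which 171 reactions make up, a gap moves by 0.3 kcal/mol in the median where a barrier moves by 1.3 kcal/mol (sizes alone), and by 0.7 kcal/mol or less in eight pairs of ten; among the 154 pairs with a called gap at M06-2X/def2-TZVP the order is the same at ωB97M-V/def2-TZVP for 135, the other way round for none and too close to call for 19; this pair is one of those counted. Should a further pair of this class come up, take the gap at M06-2X/def2-TZVP as the estimate of the gap at ωB97M-V/def2-TZVP, usually to within 0.7 kcal/mol; against a gap's 0.3 kcal/mol, a barrier's own median move is 1.3 kcal/mol: twice as much or more; these numbers are on the change of level alone, not on how true either level is. This pair's gap moves by 0.9 kcal/mol, beyond the 0.7 kcal/mol that eight of ten keep; the pair's order holds: the trifluoromethyl member has the lower barrier at M06-2X/def2-TZVP and at ωB97M-V/def2-TZVP.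

How often such an estimate holds was counted on some computed cases of the class; for further cases it may hold less often.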